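Let us begin with what the forecaster had in front of it: the two structures, the bonds that change, the level, the medium and the question, and no number of the calculation at all. We write the step on the board as it stood there: `N#CC[N:8]=[N+:7]=[N-:4].COC(OC)/[CH:3]=[CH:2]\C>>COC(OC)[C@@H:3]1[N:4]=[N:7][N:8](CC#N)[C@@H:2]1C`.

The step drawn here, read from left to right, is a 1,3-dipolar cycloaddition of an azide to an alkene.

Partner A is `N#CC[N:8]=[N+:7]=[N-:4]`, which bears N4, N7 and N8, and partner B is `C/[CH:2]=[CH:3]\C(OC)OC`, which bears C2 and C3.

Let us read the drawing slowly. Partner A is a chain of three nitrogens, with the cyanomethyl group on N8 and N4 at the free end. Partner B has a cis double bond between C2 and C3. C2 carries a methyl group, and C3 carries the acetal group with its two methoxy groups. Two bonds form, N8-C2 and N4-C3. C2-C3 drops to a single bond, and N8-N7 drops to a single bond as well. The product holds a five-membered ring of three nitrogens and two carbons.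

What would somebody reason from this drawing alone? The forecaster judged the alkene essentially unactivated. It thought the cis arrangement of the two substituents would raise the barrier, and it expected the acetal group near C3 to raise it further. The forecaster inferred its figure for the barrier above the complex of the two partners from these points.

Then came the geometry. The forecaster reasoned that N4 would be the more reactive end of the dipole, but it thought N4 would have to approach the carbon bearing the acetal group. It reasoned that N8 would meet the methyl-bearing C2 and that this bond could be slightly more advanced. It expected N8-C2 to be the shorter of the two forming bonds and N4-C3 the longer. The forecaster judged that the ring would still be unfinished at the saddle point, and it concluded that the transition state would be central.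

Now we turn to the calculation, and to the shape of the path. Along the path the bonds change in one stage.

We go to the saddle point and look at the bond to the methyl-bearing carbon. The optimised structure has N8-C2 at 2.18 Å at the transition state; the forecast of 2.16 Å for N8-C2 proved 0.02 Å too short, which counts as a hit. On the acetal side, the same structure has N4-C3 at 2.17 Å. The forecast of 2.24 Å for N4-C3 proved 0.07 Å too long, which counts as a hit. Set side by side, N8-C2 at the transition state, 2.18 Å, and N4-C3, 2.17 Å, are about the same. For scale, the finished ring has N8-C2 at 1.48 Å at the product end of the path and N4-C3 at 1.49 Å.

Distances are one ruler, and electrons give us another. By bond order is meant the Wiberg bond order in the IAO basis, by charge the IAO charge, at B3LYP-D3(BJ)/def2-SVP. The two new contacts carry an N8-C2 bond order of 0.31 at the transition state and an N4-C3 bond order of 0.35. The bonds of the old framework stand at the same point with an N8-N7 bond order of 1.38, a C2-C3 bond order of 1.53 and an N7-N4 bond order of 2.13.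

How far along the way is this structure? N8-C2 stands at 32% of its change in bond order, and N4-C3 stands at 35% of its change in bond order. On average the two forming bonds stand at 34% of their change in bond order. The blind forecast that the transition state would be central does not hold: this is an early transition state.

Which way does charge go between the two molecules at this point? Partner B has given up 0.08 e of charge at the transition state, and partner A has taken up 0.08 e of charge at the transition state. On the orbital side of the board, the gap from the HOMO of partner B to the LUMO of partner A at B3LYP-D3(BJ)/def2-SVP, 5.4 eV, is smaller than the gap from the HOMO of partner A to the LUMO of partner B at B3LYP-D3(BJ)/def2-SVP, 8.0 eV.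

That leaves the energies, so we fix the convention. Unless the sentence names something else, read every energy as free energy (low modes after Grimme, 1 M) at ωB97M-V/def2-TZVP on geometries from B3LYP-D3(BJ)/def2-SVP in the gas phase and every barrier as measured from the complex of the two partners. The ring closure carries a -19.2 kcal/mol reaction energy at ωB97M-V/def2-TZVP//B3LYP-D3(BJ)/def2-SVP in the gas phase, in free energy (low modes after Grimme, 1 M), between the minima at the two ends of the path.

Last comes the height of the pass itself, which we read across several functionals. Keeping the structures of the saddle point and of the minima on both sides as B3LYP-D3(BJ)/def2-SVP gave them, the barrier in free energy (low modes after Grimme, 1 M) above the complex of the two partners in the gas phase is 22.2 kcal/mol at B3LYP-D3(BJ)/def2-SVP, 25.1 kcal/mol at M06-2X/6-31G(d), 23.9 kcal/mol at PBE0-D3(BJ)/def2-TZVP, 25.9 kcal/mol at ωB97X-D/def2-SVP and 26.8 kcal/mol at ωB97M-V/def2-TZVP. The blind forecast of 29.0 kcal/mol for the barrier in free energy (low modes after Grimme, 1 M) above the complex of the two partners at ωB97M-V/def2-TZVP//B3LYP-D3(BJ)/def2-SVP in the gas phase proved 2.2 kcal/mol too high.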